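`[H]/N=[C:3](\N)[CH2:6]/[N:9]=[N:7]/C`

Bonds to make and break, C3-N9 and C6-C3: you find them in `[H]/N=[C:3](\N)[CH2:6]/[N:9]=[N:7]/C>>[H]/N=[C:3](N)/[N+:9](=[N:7]\C)[CH2-:6]`. The steps of one class all share one pattern of changing bonds between the same elements; in this step a carbon-nitrogen bond forms and a carbon-carbon bond breaks; the members are steps that start from one molecule, taken from two public data sets and computed anew. Membership goes by the changing bonds and by which of them share an atom, not by what else the molecule bears; the largest member has 10 non-hydrogen atoms.

What molecule do you start from? It is a neutral open chain with no ring in it. At one end a methyl group sits on N7, and N7 is doubly bonded to N9. N9 carries the methylene carbon C6, and C6 is joined to C3. What does C3 bear? It has three partners: C6, an imine nitrogen with its hydrogen, and an amino group. You can call C3 the carbon of an amidine, linked to the azo unit through that one methylene group.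

Where does C3 end up? It passes from C6 to the neighbouring atom N9, and it takes the imine nitrogen and the amino group with it: C6-C3 breaks and C3-N9 forms. At the saddle point, three of the four labelled atoms form a ring and the other one lies outside it. What is new in the product? N9 now bears C3 as well and carries a formal positive charge, while C6 is a terminal methylene group with a formal negative charge.

Counted from the minimum at the reactant end of the path: electronic energies, gas phase, geometries from B3LYP-D3(BJ)/def2-SVP throughout. This step's barrier is 66.1 kcal/mol at B3LYP-D3(BJ)/def2-SVP and 71.4 kcal/mol at ωB97M-V/def2-TZVP: it moves by +5.3 kcal/mol. In its class, 297 steps computed alike, the same change comes to -1.9 kcal/mol in the median and to between -5.2 kcal/mol and +5.7 kcal/mol in eight of ten: this step lies inside that span. Here the allowance outweighs the class's median move, -1.9 kcal/mol; take the barrier at B3LYP-D3(BJ)/def2-SVP of a next step computed alike and add the median of its class; the barrier at ωB97M-V/def2-TZVP should lie within 7.6 kcal/mol of that: eight of ten or more of the counted steps lay inside. With nothing added this step's barriers at B3LYP-D3(BJ)/def2-SVP and at ωB97M-V/def2-TZVP lie 5.3 kcal/mol apart; the sum with the median, 64.2 kcal/mol, is 7.2 kcal/mol off, within the allowance; for this one step adding the median widens the miss. This step is one of the 297 steps counted.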